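Here is the step as drawn, `c1cncc(/[C:6](=[CH:1]\COC[CH:9]=[CH2:5])[CH:7]=[CH2:2])c1>>c1cncc([C:6]2=[CH:7][CH2:2][CH2:5][C@@H:9]3COC[C@@H:1]32)c1`, and we begin with what sits on the reacting atoms. C6 carries the pyridine ring. It is double-bonded to C1 and singly bonded to C7, and C7 is double-bonded to the terminal methylene carbon C2. C1 carries one hydrogen and a methylene group, which leads through the ether oxygen and a second methylene group to C9. C9 is double-bonded to the terminal methylene carbon C5. The ether chain therefore ties both reacting ends together within one molecule.

Now we compare the two sides of the arrow. Two bonds form, C1-C9 and C2-C5. C6-C7 rises to a double bond, while C1-C6, C7-C2 and C9-C5 each drop to a single bond. The product has a six-membered ring fused to a five-membered ring that contains the oxygen. As drawn, from left to right, this step is an intramolecular Diels-Alder reaction.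

Two questions stand on our board. How high is the saddle point between these structures? And how far does that height move when we change what we mean by energy?

We need a convention for the numbers: what follows is electronic energy at ωB97M-V/def2-TZVP on geometries from B3LYP-D3(BJ)/def2-SVP in the gas phase, with each barrier counted from the reactant at its lowest located minimum, wherever nothing else is named. On that footing the step carries a 26.2 kcal/mol barrier above the reactant at its lowest located minimum, in electronic energy at ωB97M-V/def2-TZVP//B3LYP-D3(BJ)/def2-SVP in the gas phase.

Let us take the kinds of energy one at a time. The zero-point term comes next, and with it we have a 26.8 kcal/mol barrier above the reactant at its lowest located minimum, in electronic energy with zero-point energy at ωB97M-V/def2-TZVP//B3LYP-D3(BJ)/def2-SVP in the gas phase. Thermal corrections bring us to a 25.5 kcal/mol barrier above the reactant at its lowest located minimum, in enthalpy at ωB97M-V/def2-TZVP//B3LYP-D3(BJ)/def2-SVP in the gas phase.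

The free energy of activation is the difference in Gibbs free energy between the transition state and the reactant, the quantity that enters the rate of the step.

With every vibration treated as harmonic, the calculation has a 29.5 kcal/mol barrier above the reactant at its lowest located minimum, in free energy (harmonic, 1 atm) at ωB97M-V/def2-TZVP//B3LYP-D3(BJ)/def2-SVP in the gas phase. At the level of the geometries, going from electronic energy to free energy (harmonic, 1 atm) at B3LYP-D3(BJ)/def2-SVP in the gas phase raises the barrier, counted from the reactant at its lowest located minimum, by 3.3 kcal/mol. The low modes are the next thing on our list, and their treatment brings a 28.6 kcal/mol barrier above the reactant at its lowest located minimum, in free energy (low modes after Grimme, 1 atm) at ωB97M-V/def2-TZVP//B3LYP-D3(BJ)/def2-SVP in the gas phase.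

That leaves the standard state. For the harmonic treatment, we now write a 29.5 kcal/mol barrier above the reactant at its lowest located minimum, in free energy (harmonic, 1 M) at ωB97M-V/def2-TZVP//B3LYP-D3(BJ)/def2-SVP in the gas phase. With the low modes treated as before, we write a 28.6 kcal/mol barrier above the reactant at its lowest located minimum, in free energy (low modes after Grimme, 1 M) at ωB97M-V/def2-TZVP//B3LYP-D3(BJ)/def2-SVP in the gas phase.

Where does the step lead? The path has a reaction energy of -43.9 kcal/mol between the minima at the two ends of the path, in electronic energy at ωB97M-V/def2-TZVP//B3LYP-D3(BJ)/def2-SVP in the gas phase. It also has a reaction energy of -41.8 kcal/mol between the minima at the two ends of the path, in electronic energy at B3LYP-D3(BJ)/def2-SVP in the gas phase.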